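A: A first thought comes on sight of this drawing: `[NH+:3]1(CCCC1)[C@@]([C@@H](CCCCCC)[C@@H](C(O)=O)C)(OCC(F)(F)F)[O-:4].c1[nH:6][c:2](=[O:10])ccc1>>[N:3]1([C@](OCC(F)(F)F)([C@H]([C@@H](C(O)=O)C)CCCCCC)[OH:4])CCCC1.[OH:10][c:2]1[n:6]cccc1`.

B: Let me read it. In the substrate one carbon bears O4 with a negative charge and N3 with a positive charge, and H3 sits on N3. In the pyridone H6 sits on N6, and O10 stands on C2. O4-H6 and H3-O10 form, while N3-H3 and N6-H6 break. What did the forecaster make of that?

A: The forecaster pictured the pyridone as a shuttle with two hands. Its N6-H6 should hand H6 to the oxyanion, and its O10 should take H3 from the ammonium nitrogen.

B: And the height of the barrier?

A: The forecaster reasoned that separated charges on atoms bound to the same carbon would be highly unfavourable. Neutralising that pair should be strongly downhill. The forecaster judged that little more than compression of the cycle would be needed. From that the forecaster inferred one figure for the barrier.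

B: And the two protons?

A: The forecaster argued that the oxyanion would be the strongest driving force. H6 should therefore be mainly on O4 at the saddle. Moving H6 should leave the pyridone anionic in character and make O10 much more basic. H3 should remain closer to N3, with a short contact to O10.

B: As drawn, the step is a proton relay via 2-pyridone which converts a zwitterionic tetrahedral adduct into the neutral one. What kind of calculation stands behind this?

A: OrbMol v2 (a neural network potential) produced both geometries and energies. Counting starts at the path's first minimum, in gas-phase electronic energy, unless said otherwise; at the start of the path the molecules form a single complex.

B: How high does the barrier lie, then?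

A: The computation shows a 4.2 kcal/mol barrier. The blind forecast of 3.0 kcal/mol for the barrier turned out 1.2 kcal/mol too low. The path started from a single initial conformer.

B: And the balance of the whole step?

A: This step has a -0.4 kcal/mol reaction energy, between the minima at either end, with the products together as one complex. At this level, and between those minima, the step is less downhill than the forecaster expected.

B: How far have the four bonds changed at the transition state?

A: The bond orders are of Wiberg's kind, by GFN2-xTB. Around H6 the saddle point has an O4-H6 bond order of 0.50 at the saddle point and an N6-H6 bond order of 0.36.

B: And around H3?

A: There the computed structure shows an N3-H3 bond order of 0.70 beside an H3-O10 bond order of 0.19.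

B: What of O10 and the ring carbon C2?

A: That pair comes out with an O10-C2 bond order of 1.38.

B: Now the lengths, one proton at a time. What about H6?

A: The reactant has N6-H6 of length 1.05 Å at the reactant end. The optimised saddle point has an N6-H6 distance of 1.35 Å in the transition structure and an O4-H6 distance of 1.15 Å at the saddle point. The guess of 1.15 Å for O4-H6 was right to the printed digit. In the product the former H6 sits on O4, with O4-H6 measuring 0.99 Å at the path's product end.

B: And H3?

A: The reactant has an N3-H3 distance of 1.04 Å at the reactant end, and the transition state has an N3-H3 separation of 1.09 Å at the saddle. The product places H3 on O10, with H3-O10 of length 1.02 Å at the product end. On the oxygen side the saddle point shows H3-O10 of length 1.49 Å at the transition state. The guess of 1.45 Å for H3-O10 lay 0.04 Å too short. The potential was built to copy ωB97M-V in def2-TZVPD. A shift fitted to DFT on similar steps lowered the energy of the saddle point by three tenths of a kcal/mol.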